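`C[C:6]#[N+:7][CH2-:5].CC[CH:4]=[C:1](C)C`

On the left of the drawing, C6 carries a methyl group and is triple-bonded to N7, which bears the formal positive charge. N7 is also joined to C5, a methylene end with the formal negative charge. In the alkene, C4 bears an ethyl group and one hydrogen, and C1 bears two methyl groups. The reaction as drawn is `C[C:6]#[N+:7][CH2-:5].CC[CH:4]=[C:1](C)C>>CC[C@H:4]1[CH2:5][N:7]=[C:6](C)[C:1]1(C)C`.

The step drawn here, read from left to right, is a 1,3-dipolar cycloaddition of a nitrile ylide to an alkene. Two bonds form: C6-C1 and C5-C4. The product holds a ring of five atoms.

What height of barrier would the structures lead one to? The forecaster judged that a high occupied orbital would make the nitrile ylide a good partner even for an alkene with alkyl groups alone. It reasoned that this alkene would offer no low empty orbital. The forecaster expected the barrier to come from the balance of these two.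

And the energy of the whole step? The forecaster reasoned that the step would trade a high-energy dipole and an alkene pi bond for two carbon-carbon sigma bonds and a carbon-nitrogen double bond, and that the step should run strongly downhill.

How high is the climb? Energies are given in electronic energy at ωB97M-V/def2-TZVP//B3LYP-D3(BJ)/def2-SVP in the gas phase and a barrier is counted from the separated molecules, unless something else is named. For the saddle point the calculation arrives at a barrier that comes to 9.9 kcal/mol in electronic energy above the separated molecules at ωB97M-V/def2-TZVP//B3LYP-D3(BJ)/def2-SVP in the gas phase. The blind forecast of 14.0 kcal/mol for the barrier in electronic energy above the separated molecules at ωB97M-V/def2-TZVP//B3LYP-D3(BJ)/def2-SVP in the gas phase came out 4.1 kcal/mol too high.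

From where is that climb counted? The two partners also meet in a complex, and that second zero carries a barrier that comes to 14.7 kcal/mol in electronic energy above the complex of the two partners at ωB97M-V/def2-TZVP//B3LYP-D3(BJ)/def2-SVP in the gas phase. Counted from the complex of the two partners the barrier in electronic energy at B3LYP-D3(BJ)/def2-SVP in the gas phase is 6.2 kcal/mol higher than counted from the separated molecules. One caution: in a basis of this size each partner borrows the other's basis functions once the two are close, which lowers the complex and the transition state by a few kcal/mol against the separated molecules (basis-set superposition).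

What do other levels make of the same structures? On the geometries optimised at B3LYP-D3(BJ)/def2-SVP, the saddle point's and those of the minima on both sides, the barrier in electronic energy above the separated molecules in the gas phase comes to 7.1 kcal/mol at B3LYP-D3(BJ)/def2-SVP, 10.1 kcal/mol at M06-2X/def2-TZVP, 8.0 kcal/mol at PBE0-D3(BJ)/def2-TZVP, 9.0 kcal/mol at ωB97X-D/def2-SVP and 9.9 kcal/mol at ωB97M-V/def2-TZVP. Taking the shifts one by one, in electronic energy in the gas phase, the change from B3LYP-D3(BJ)/def2-SVP to M06-2X/def2-TZVP//B3LYP-D3(BJ)/def2-SVP raises the barrier, counted from the separated molecules, by 3.0 kcal/mol. Next, in electronic energy in the gas phase, the change from B3LYP-D3(BJ)/def2-SVP to ωB97X-D/def2-SVP//B3LYP-D3(BJ)/def2-SVP raises the barrier, counted from the separated molecules, by 1.9 kcal/mol. Finally, in electronic energy in the gas phase, the change from B3LYP-D3(BJ)/def2-SVP to PBE0-D3(BJ)/def2-TZVP//B3LYP-D3(BJ)/def2-SVP moves the barrier, counted from the separated molecules, by 0.9 kcal/mol: the two values count as about the same.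

Where does the step lead? The path ends in a reaction energy of -61.6 kcal/mol in electronic energy between the minima at the two ends of the path at B3LYP-D3(BJ)/def2-SVP in the gas phase. The step carries a reaction energy of -70.9 kcal/mol in electronic energy between the minima at the two ends of the path at ωB97M-V/def2-TZVP//B3LYP-D3(BJ)/def2-SVP in the gas phase. The two sides show a reaction energy of -76.9 kcal/mol in electronic energy between the separate, relaxed molecules of the two sides at ωB97M-V/def2-TZVP//B3LYP-D3(BJ)/def2-SVP in the gas phase. The blind forecast of -54.0 kcal/mol for the reaction energy in electronic energy between the separate, relaxed molecules of the two sides at ωB97M-V/def2-TZVP//B3LYP-D3(BJ)/def2-SVP in the gas phase came out 22.9 kcal/mol too high.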